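`CC(=O)O/[CH:2]=[CH:6]/[CH:3]=[CH2:8].FC[CH:4]=[O:1]`

The ring in which the bonds change has six atoms at the saddle point, C2, C6, C3, C8, C4 and O1, and the step that closes it is drawn as `CC(=O)O/[CH:2]=[CH:6]/[CH:3]=[CH2:8].FC[CH:4]=[O:1]>>CC(=O)O[C@@H:2]1[CH:6]=[CH:3][CH2:8][C@H:4](CF)[O:1]1`. The step drawn here, read from left to right, is a hetero-Diels-Alder reaction of a diene with a heterodienophile. The diene `[CH2:8]=[CH:3]/[CH:6]=[CH:2]/OC(C)=O` is an open chain of four carbons, with the acetoxy group on its oxygen-bearing end C2 and a methylene end at C8. Double bonds are drawn between C2 and C6 and between C3 and C8. The heterodienophile `[O:1]=[CH:4]CF` brings the aldehyde carbon C4, which carries the fluoromethyl group, and the oxygen O1. Reading the two sides against each other, two bonds form: C8-C4 forms, and C2-O1 forms. C4-O1 drops to a single bond, C8-C3 drops to a single bond, C6-C2 drops to a single bond, and C3-C6 rises to a double bond. The product `CC(=O)O[C@@H:2]1[CH:6]=[CH:3][CH2:8][C@H:4](CF)[O:1]1` is a six-membered ring holding one oxygen, with the acetoxy group on C2, the fluoromethyl group on C4 and the remaining double bond between C6 and C3.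

The transition state of this step is endo. It and the minima on both sides were optimised at B3LYP-D3(BJ)/def2-SVP in the gas phase, and every other level enters as a single point on those geometries. How high is the barrier at each level, what is the reaction energy, and what shift separates each level from the geometry's own? For the energies below, unless something else is named, barriers are counted from the separated molecules and given in electronic energy, in the gas phase, at B3LYP-D3(BJ)/def2-SVP.

The optimised structures yield a barrier of 11.9 kcal/mol at B3LYP-D3(BJ)/def2-SVP in the gas phase, in electronic energy, above the separated molecules. The step as a whole comes out with a -33.7 kcal/mol reaction energy at B3LYP-D3(BJ)/def2-SVP in the gas phase, in electronic energy, between the separate, relaxed molecules of the two sides.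

The next level to take is B3LYP/6-31G(d). The single points there give a barrier of 19.2 kcal/mol at B3LYP/6-31G(d)//B3LYP-D3(BJ)/def2-SVP in the gas phase, in electronic energy, above the separated molecules. With B3LYP-D3(BJ)/def2-SVP as the reference, B3LYP/6-31G(d)//B3LYP-D3(BJ)/def2-SVP gives a barrier, counted from the separated molecules, that is 7.3 kcal/mol higher, in electronic energy in the gas phase. For the two sides of the reaction, the same level has a -26.5 kcal/mol reaction energy at B3LYP/6-31G(d)//B3LYP-D3(BJ)/def2-SVP in the gas phase, in electronic energy, between the separate, relaxed molecules of the two sides.

What of the other family of names, beginning with ωB97X-D/def2-TZVP? On the same structures the calculation arrives at a barrier of 19.1 kcal/mol at ωB97X-D/def2-TZVP//B3LYP-D3(BJ)/def2-SVP in the gas phase, in electronic energy, above the separated molecules. With B3LYP-D3(BJ)/def2-SVP as the reference, ωB97X-D/def2-TZVP//B3LYP-D3(BJ)/def2-SVP gives a barrier, counted from the separated molecules, that is 7.2 kcal/mol higher, in electronic energy in the gas phase. The reaction energy is then a -31.6 kcal/mol reaction energy at ωB97X-D/def2-TZVP//B3LYP-D3(BJ)/def2-SVP in the gas phase, in electronic energy, between the separate, relaxed molecules of the two sides.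

That leaves ωB97M-V/def2-TZVP, with the same basis set in its name. Its single points come to a barrier of 17.3 kcal/mol at ωB97M-V/def2-TZVP//B3LYP-D3(BJ)/def2-SVP in the gas phase, in electronic energy, above the separated molecules. With B3LYP-D3(BJ)/def2-SVP as the reference, ωB97M-V/def2-TZVP//B3LYP-D3(BJ)/def2-SVP gives a barrier, counted from the separated molecules, that is 5.4 kcal/mol higher, in electronic energy in the gas phase. The two sides of the reaction stand apart by a -34.2 kcal/mol reaction energy at ωB97M-V/def2-TZVP//B3LYP-D3(BJ)/def2-SVP in the gas phase, in electronic energy, between the separate, relaxed molecules of the two sides.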